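`O=c1o[cH:9][cH:1][cH:3][cH:8]1.Cc1ccc([CH:6]=[CH2:5])cc1>>Cc1ccc([C@H:6]2[C@@H:8]3C(=O)O[C@@H:9]([CH:1]=[CH:3]3)[CH2:5]2)cc1`

`O=c1o[cH:9][cH:1][cH:3][cH:8]1.COB(OC)[CH:6]=[CH2:5]>>COB(OC)[C@H:6]1[C@@H:8]2C(=O)O[C@@H:9]([CH:1]=[CH:3]2)[CH2:5]1`

Each of the two reactions drawn here, read from left to right, is a Diels-Alder reaction of a 2-pyrone with an alkene.

The single change between the two structures is the group on C6. The 4-methylphenyl member carries there a benzene ring with a methyl group para to the point of attachment, and the dimethoxyboryl member carries a boron atom bearing two methoxy groups. The rest of the drawing is common to both. The pyrone is a six-membered ring of five carbons and one oxygen, with a carbonyl group on a carbon next to the ring oxygen. C9 is the other neighbour of that oxygen, and the chain C9, C1, C3, C8 runs round the ring to the carbonyl carbon, with C1-C9 and C8-C3 drawn as double bonds. The partner in each member is an alkene with a terminal methylene carbon, C5, double-bonded to C6. In both reactions two bonds form, C8-C6 and C9-C5, and no bond breaks as drawn. C3-C1 rises to a double bond. C8-C3, C1-C9 and C6-C5 each become single bonds. The changed group stands directly on C6, an atom that gains a bond. Each product is a bridged bicyclic lactone with C8 and C9 as bridgeheads, joined by three two-atom bridges: the carbonyl carbon with the ring oxygen, C1 with C3, and C6 with C5.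

Every barrier below is an electronic energy in the gas phase; either member's barrier starts from the separated molecules; no lower barrier is named where the two lie within 1.0 kcal/mol; both levels are asked on one set of geometries, optimised at B3LYP-D3(BJ)/def2-SVP.

At B3LYP/def2-SVP one finds a barrier of 24.3 kcal/mol for the 4-methylphenyl member and of 21.3 kcal/mol for the dimethoxyboryl member; the gap is 3.0 kcal/mol, and the lower barrier is the dimethoxyboryl member's.

At B3LYP-D3(BJ)/def2-SVP the calculation gives 13.3 kcal/mol for the 4-methylphenyl member and 10.0 kcal/mol for the dimethoxyboryl member: the two lie 3.3 kcal/mol apart, and the dimethoxyboryl member has the lower barrier.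

The change from B3LYP/def2-SVP to B3LYP-D3(BJ)/def2-SVP moves the 4-methylphenyl member's barrier by -11.0 kcal/mol and the dimethoxyboryl member's by -11.3 kcal/mol; the dimethoxyboryl member's barrier less the 4-methylphenyl member's makes a gap of -3.0 kcal/mol before the change and of -3.3 kcal/mol after, a move of 0.3 kcal/mol.

Over 178 counted pairs, made of 125 reactions of this class, the median size of a barrier's move is 11.0 kcal/mol, that of a gap's move 0.8 kcal/mol; 1.4 kcal/mol or less holds for eight of ten gaps; among the 122 pairs with a called gap at B3LYP/def2-SVP the order is the same at B3LYP-D3(BJ)/def2-SVP for 107, the other way round for 1 and too close to call for 14; this pair is among those counted.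

As for a further pair of this class, the gap at B3LYP/def2-SVP carries over to B3LYP-D3(BJ)/def2-SVP as it is, within 1.4 kcal/mol in eight cases of ten; against a gap's 0.8 kcal/mol, a barrier's own median move is 11.0 kcal/mol: twice as much or more; the 1.4 kcal/mol comes from the spread of the gaps' moves and holds nothing of the error of either level.

Here the gap moves by 0.3 kcal/mol and so lies within the 1.4 kcal/mol that eight of ten keep; the dimethoxyboryl member has the lower barrier at B3LYP/def2-SVP and at B3LYP-D3(BJ)/def2-SVP alike: the order holds.

How often such an estimate holds was counted on some computed cases of the class; for further cases it may hold less often.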